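The formyl member: `[CH2:3]=[CH:6][CH:7]=[CH2:9].C[C:4](C=O)=[CH2:8]>>C[C@@:4]1(C=O)[CH2:9][CH:7]=[CH:6][CH2:3][CH2:8]1`. The acetyl member: `[CH2:3]=[CH:6][CH:7]=[CH2:9].CC(=O)[C:4](C)=[CH2:8]>>CC(=O)[C@:4]1(C)[CH2:9][CH:7]=[CH:6][CH2:3][CH2:8]1`. One class holds both reactions shown: taken from left to right as drawn, either one is a Diels-Alder reaction.

Both members start from the same diene, an unbranched four-carbon chain with the double bonds C3-C6 and C7-C9. In both, the second molecule on the left-hand side has a methylene end, C8, double-bonded to C4, and C4 also bears a methyl group. The right-hand side of each reaction holds one molecule, built on a six-membered carbon ring that runs C4, C9, C7, C6, C3, C8. Two bonds on that side are absent from the left-hand side: C3-C8 forms and C9-C4 forms. C3-C6, C7-C9 and C8-C4 each drop to a single bond, and C6-C7 rises to a double bond. The one group that is changed is the carbonyl group on C4: a formyl group in the formyl member, an acetyl group in the acetyl member, where a methyl group replaces the hydrogen on the carbonyl carbon. On the left-hand side this group sits on C4, an alkene carbon. On the right-hand side it sits on C4 as a ring carbon, bonded to C8, C9, the methyl carbon and the carbonyl carbon. In both members, the group therefore stands directly on an atom whose bonds change.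

A difference of 1.0 kcal/mol or less is too close to call; above that, the lower reaction energy is the more negative or less positive one; both reaction energies are defined alike: the difference between the separate, relaxed molecules of the two sides, with the left-hand side subtracted; the structures of reactants and products were optimised once, at B3LYP-D3(BJ)/def2-SVP, and both levels use them; neither the kind of energy nor the medium changes: each number is an electronic reaction energy in the gas phase. For the reaction energy at B3LYP-D3(BJ)/def2-SVP the calculation returns -41.5 kcal/mol for the formyl member and -42.7 kcal/mol for the acetyl member, so that the acetyl member lies 1.2 kcal/mol lower. Taken at B3LYP-D3(BJ)/def2-TZVP, the reaction energy is -33.6 kcal/mol in the formyl member's case and -34.9 kcal/mol in the acetyl member's; the difference comes to 1.3 kcal/mol, and the lower value belongs to the acetyl member. The acetyl member's reaction energy less the formyl member's equals the energy of an exchange on paper, in which the acetyl member's reaction runs forwards and the formyl member's backwards. The step from B3LYP-D3(BJ)/def2-SVP to B3LYP-D3(BJ)/def2-TZVP changes the reaction energy of the formyl member by +7.9 kcal/mol and that of the acetyl member by +7.8 kcal/mol; with its sign, the difference is -1.2 kcal/mol before and -1.3 kcal/mol after the change, 0.1 kcal/mol apart. The count for this class covers 3,580 pairs built from 3,825 reactions: a pair's difference changes by a median of 0.4 kcal/mol, against 7.7 kcal/mol for a reaction energy alone, both as sizes; in eight pairs out of ten the change is 0.9 kcal/mol or less; a lower member is named at B3LYP-D3(BJ)/def2-SVP in 2,304 pairs; at B3LYP-D3(BJ)/def2-TZVP that member stays lower in 2,049, gives way in 27, and the call is too close in 228; this pair was itself counted. If a further pair from the class is to be judged, the difference at B3LYP-D3(BJ)/def2-SVP serves as the estimate at B3LYP-D3(BJ)/def2-TZVP, to within 0.9 kcal/mol eight times out of ten; in 2,049 of the 2,304 ranked pairs the lower member stays the same; one reaction energy alone shifts by 7.7 kcal/mol in the median, at least double the 0.4 kcal/mol of a difference; the accuracy of either level is not what these counts test. Held against that rule, this pair's difference changes by 0.1 kcal/mol, within the rule's 0.9 kcal/mol; the acetyl member stays the lower member, at B3LYP-D3(BJ)/def2-SVP and at B3LYP-D3(BJ)/def2-TZVP.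

How often such an estimate holds was counted on some computed cases of the class; for further cases it may hold less often.

On the same geometries the more reliable ωB97M-V/def2-TZVP gives reaction energies of -43.1 kcal/mol for the formyl member and -44.3 kcal/mol for the acetyl member.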